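`[CH2:6]=[O+:8][O-:5].COc1cccc([CH:2]=[CH2:7])c1`

Notes to self on one swap at C2. Groups first, as drawn. The partner `[CH2:6]=[O+:8][O-:5]` has C6 at one end and O5 at the other, with O8 between them, and it meets two different alkenes. In one, `[CH2:6]=[O+:8][O-:5].COc1cccc([CH:2]=[CH2:7])c1>>COc1cccc([C@@H:2]2[O:5][O:8][CH2:6][CH2:7]2)c1`, the alkene carbon C2 carries the 3-methoxyphenyl group and its neighbour C7 is a bare methylene end. In the other, `[CH2:6]=[O+:8][O-:5].CC(C)(C)OC(=O)[CH:2]=[CH2:7]>>CC(C)(C)OC(=O)[C@H:2]1[O:5][O:8][CH2:6][CH2:7]1`, C7 is the same methylene end and C2 carries the tert-butoxycarbonyl group. Nothing else differs between the two. The change sits directly on a reacting atom, C2. C6-C7 forms and O5-C2 forms. The drawn product is a five-membered ring holding two adjacent oxygens and bearing the varied group.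

The forecaster expected the group on C2 to decide the barrier. It reasoned that C6-C7 would form ahead of O5-C2 and that positive and radical character would build on C2. The forecaster thought the aryl ring should delocalize both kinds of character well, even with the methoxy group in its meta position. It reasoned that the ester could stabilize radical character at C2 but could not support the positive charge. The forecaster concluded that the 3-methoxyphenyl member should have the lower barrier, and it guessed a figure for the gap.

Unless something else is named, an energy here is an electronic energy at ωB97M-V/def2-TZVP on geometries from B3LYP-D3(BJ)/def2-SVP in the gas phase, and a barrier is counted from the separated molecules. As for the ordering of the members, the blind forecast that the 3-methoxyphenyl member would have the lower barrier does not hold: the barrier in electronic energy above the separated molecules at ωB97M-V/def2-TZVP//B3LYP-D3(BJ)/def2-SVP in the gas phase for the 3-methoxyphenyl member, -5.4 kcal/mol, is higher than that for the tert-butoxycarbonyl member, -7.2 kcal/mol. The blind forecast of 2.0 kcal/mol for the gap by which the 3-methoxyphenyl member would lie below the other, both barriers taken in electronic energy above the separated molecules at ωB97M-V/def2-TZVP//B3LYP-D3(BJ)/def2-SVP in the gas phase, came out 3.8 kcal/mol too large. Read from one member to the other, the barrier in electronic energy above the separated molecules at ωB97M-V/def2-TZVP//B3LYP-D3(BJ)/def2-SVP in the gas phase of the 3-methoxyphenyl member lies 1.8 kcal/mol above that of the tert-butoxycarbonyl member. Worth keeping beside that, for a look at how far this hangs on the method: the barrier in electronic energy above the separated molecules at B3LYP-D3(BJ)/def2-SVP in the gas phase for the 3-methoxyphenyl member, -7.8 kcal/mol, is higher than that for the tert-butoxycarbonyl member, -10.8 kcal/mol.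

Next the two transition states. Each is exo, and the tert-butoxycarbonyl member's is also s-cis. The group was changed on C2. The bond to ask about next is O5-C2, the one that ends on that atom. At that contact, O5-C2 at the transition state of the tert-butoxycarbonyl member, 2.41 Å, is shorter than that bond at the transition state of the 3-methoxyphenyl member, 2.60 Å. Then the other new bond, at the methylene end of the alkene: C6-C7 at the transition state of the tert-butoxycarbonyl member, 2.40 Å, is shorter than that bond at the transition state of the 3-methoxyphenyl member, 2.45 Å.

How far has each bond come in its order? The bond orders are of Wiberg's kind, in the IAO basis, at B3LYP-D3(BJ)/def2-SVP. On that count, the two members are about the same in the share of its change in bond order that C6-C7 has made and the share of its change in bond order that O5-C2 has made, all at the transition state. For the place of the saddle point along the path, the transition state is early in both members.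

Where does each member end up once the ring is closed? The reaction energy in electronic energy between the separate, relaxed molecules of the two sides at ωB97M-V/def2-TZVP//B3LYP-D3(BJ)/def2-SVP in the gas phase for the 3-methoxyphenyl member, -70.7 kcal/mol, is lower than that for the tert-butoxycarbonyl member, -69.1 kcal/mol.

Does the O5-C2 distance at the transition state go along with the barrier in this pair?

In this pair the lower barrier in electronic energy above the separated molecules at ωB97M-V/def2-TZVP//B3LYP-D3(BJ)/def2-SVP in the gas phase goes with the shorter O5-C2 distance at the transition state.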